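Start at the reactant end of the path, where every bond still stands as drawn on the left: `CS(=O)(=O)[N:4]=[N+:7]=[N-:6].C/[CH:2]=[CH:1]/CC#N>>CS(=O)(=O)[N:4]1[N:7]=[N:6][C@@H:2](C)[C@@H:1]1CC#N`. You have two molecules there. One carries a chain of three nitrogen atoms, N4, N7 and N6. N4 is bonded to the sulfur of the methylsulfonyl group, N7 in the middle bears the formal positive charge, and N6 at the end of the chain bears the formal negative charge. What about the other molecule? It is an alkene with its double bond between C1 and C2. C2 carries a methyl group, and C1 carries a methylene group bearing the cyano group.

As drawn, from left to right, this step is a 1,3-dipolar cycloaddition of an azide to an alkene.

Now read across the arrow, atom by atom. Which atoms end up joined? N4 is bonded to C1 on the right, and N6 to C2, so two bonds form, N4-C1 and N6-C2, and a ring closes. What does the ring look like? It has five atoms: N4, N7, N6, C2 and C1. C1-C2 drops to a single bond, and N4-N7 drops to a single bond as well. The methylsulfonyl group stays on N4, the methyl group on C2, and the methylene with its cyano group on C1. That much you can read off the drawing; what happens along the path is for the calculation to tell.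

For everything that comes, here the level is B3LYP-D3(BJ)/def2-SVP in the gas phase, energies are told in electronic energy and a barrier is measured from the complex of the two partners, save where something else is named. Also, the bond orders are of Wiberg's kind, in the IAO basis and the charges are IAO charges.

Keep your eye on N4-C1 and N6-C2: once 26% of the stretch of the path in which the bonds change lies behind, the electronic energy at B3LYP-D3(BJ)/def2-SVP in the gas phase has come to 20.0 kcal/mol above the complex of the two partners; N4-C1 measures 2.34 Å (bond order 0.16), N6-C2 measures 2.30 Å (0.20).

Where does the transition state lie? 41% of the stretch of the path in which the bonds change lies before the transition state.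

How high does it stand? The climb comes out as a barrier of 21.8 kcal/mol in electronic energy above the complex of the two partners at B3LYP-D3(BJ)/def2-SVP in the gas phase. Beside it stands a barrier of 25.8 kcal/mol in electronic energy above the complex of the two partners at ωB97M-V/def2-TZVP//B3LYP-D3(BJ)/def2-SVP in the gas phase.

How much of the bond change has been made at the transition state? The two forming bonds have made 34% of their change in bond order at the transition state, on average: by that measure (under 40% early, over 60% late) it is early; where it lies on the way, in per cent of the stretch, is another measure. The path has a single stage.

Then stay with N4-C1 and N6-C2 once more: once 98% of the stretch of the path in which the bonds change lies behind, the electronic energy at B3LYP-D3(BJ)/def2-SVP in the gas phase has come to 8.1 kcal/mol below the complex of the two partners; N4-C1 measures 1.63 Å (bond order 0.88), N6-C2 measures 1.53 Å (0.94).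

The point at 98% of that stretch is not the path's end: its energy stands 12.1 kcal/mol above the minimum at the product end of the path. The calculation gives a reaction energy of -20.2 kcal/mol in electronic energy between the minima at the two ends of the path at B3LYP-D3(BJ)/def2-SVP in the gas phase.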